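Notes on one step, starting from the drawing: `FC(F)/[CH:6]=[CH:1]/[CH2:2][Si:8](F)(F)F>>FC(F)[C@H:6]([CH:1]=[CH2:2])[Si:8](F)(F)F`

On the left, Si8 carries three fluorines and sits on the methylene carbon C2. C2 is bonded to C1, C1 is double-bonded to C6, and C6 carries one hydrogen and the difluoromethyl group. On the right, Si8 sits on C6, right beside that same difluoromethyl group, and C2 is the methylene end of a double bond to C1.

The step drawn here, read from left to right, is a 1,3-silyl shift of an allylsilane.

Bookkeeping: Si8-C6 forms and Si8-C2 breaks. In the same step C2-C1 rises to a double bond and C1-C6 drops to a single bond. Open questions for the saddle point: how far does silicon stand from each of the two carbons? How far has each bond come? What happens to the charges on silicon and on the two carbons? Is there an intermediate on the way?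

Lengths next. The two ends of the path have Si8-C2 measuring 1.85 Å at the reactant end of the path and Si8-C6 measuring 1.86 Å at the product end of the path. The optimised saddle point has lengths of 2.18 Å for Si8-C6 and 2.15 Å for Si8-C2 at the transition state.

For progress, the scheme matters: the bond orders are of Wiberg's kind, in the IAO basis and the charges are IAO charges, at B3LYP-D3(BJ)/def2-SVP. The silicon bonds come out with a bond order of 0.34 for Si8-C6 at the transition state and a bond order of 0.36 for Si8-C2. In the carbon chain the calculation has a bond order of 1.31 for C2-C1 and a bond order of 1.27 for C1-C6. Si8-C6 has covered 40% of the way to its product bond order, and Si8-C2 has covered 58% of the way to its product bond order. On average the two forming and breaking bonds stand at 49% of their change in bond order, and the saddle point is central.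

Charges, each atom beside itself. Silicon shows a charge of 1.78 e on Si8 at the reactant end of the path and a charge of 1.78 e on Si8 at the transition state. The carbon losing silicon shows a charge of -0.59 e on C2 at the reactant end of the path and a charge of -0.46 e on C2 at the transition state. The carbon receiving silicon shows a charge of -0.19 e on C6 at the reactant end of the path and a charge of -0.36 e on C6 at the transition state.

On the intermediate question: the path has a single stage.

Now the energies. The level is ωB97M-V/def2-TZVP//B3LYP-D3(BJ)/def2-SVP in the gas phase, the energies are given in free energy (low modes after Grimme, 1 atm) and a barrier is counted from the reactant at its lowest located minimum, unless something else is named. How high is the climb? The calculation arrives at a barrier that comes to 46.5 kcal/mol above the reactant at its lowest located minimum, in free energy (low modes after Grimme, 1 atm) at ωB97M-V/def2-TZVP//B3LYP-D3(BJ)/def2-SVP in the gas phase.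

And where does the step end? The profile closes with a reaction energy of 3.3 kcal/mol between the reactant and the product, each at its lowest located minimum, in free energy (low modes after Grimme, 1 atm) at ωB97M-V/def2-TZVP//B3LYP-D3(BJ)/def2-SVP in the gas phase.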